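Here is the step as drawn: `CCC(=O)[N-:7][N+:2](C)=[CH2:9].COC(=O)[CH:6]=[CH2:5]>>CCC(=O)[N:7]1[N:2](C)[CH2:9][CH2:5][C@H:6]1C(=O)OC`. On the left, N7 carries the formal negative charge and a propanoyl group. N2 carries the formal positive charge and a methyl group, and C9 is a methylene end double-bonded to N2. In the other molecule, C6 bears the methyl ester and C5 is a methylene end.

As drawn, from left to right, this step is a 1,3-dipolar cycloaddition of an azomethine imine to an alkene.

Two bonds form, C9-C5 and N7-C6. C9-N2 drops to a single bond, and C5-C6 drops to a single bond. The product is a five-membered ring holding both nitrogens.

The forecaster reasoned that the acyl group on N7 would steady the dipole and raise the barrier. It reasoned that the ester would lower the alkene's lowest empty orbital and speed the reaction. The forecaster expected an exothermic step because two pi bonds would become two sigma bonds and the charge separation would vanish. It thought that the lost delocalization of the dipole would temper this somewhat.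

The level is ωB97M-V/def2-TZVP//B3LYP-D3(BJ)/def2-SVP in the gas phase, the energies are given in electronic energy and a barrier is counted from the separated molecules, unless something else is named. The transition state computed for this step is the endo one. The calculation finds a barrier that comes to 7.7 kcal/mol above the separated molecules, in electronic energy at ωB97M-V/def2-TZVP//B3LYP-D3(BJ)/def2-SVP in the gas phase. The blind forecast of 15.0 kcal/mol for the barrier in electronic energy above the separated molecules at ωB97M-V/def2-TZVP//B3LYP-D3(BJ)/def2-SVP in the gas phase lies 7.3 kcal/mol over the calculated value.

Now the kinds of energy, one at a time. Next comes a barrier that comes to 9.4 kcal/mol above the separated molecules, in electronic energy with zero-point energy at ωB97M-V/def2-TZVP//B3LYP-D3(BJ)/def2-SVP in the gas phase. Enthalpy gives a barrier that comes to 8.9 kcal/mol above the separated molecules, in enthalpy at ωB97M-V/def2-TZVP//B3LYP-D3(BJ)/def2-SVP in the gas phase. The first free energy in the series shows a barrier that comes to 22.4 kcal/mol above the separated molecules, in free energy (harmonic, 1 atm) at ωB97M-V/def2-TZVP//B3LYP-D3(BJ)/def2-SVP in the gas phase.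

The treatment of low modes after Grimme gives each vibration an entropy between that of a harmonic oscillator and that of a free rotor, closer to the rotor the softer the vibration, while zero-point energy and enthalpy stay harmonic. With that treatment the step has a barrier that comes to 23.3 kcal/mol above the separated molecules, in free energy (low modes after Grimme, 1 atm) at ωB97M-V/def2-TZVP//B3LYP-D3(BJ)/def2-SVP in the gas phase. A change of standard state leaves a barrier that comes to 21.4 kcal/mol above the separated molecules, in free energy (low modes after Grimme, 1 M) at ωB97M-V/def2-TZVP//B3LYP-D3(BJ)/def2-SVP in the gas phase. The harmonic counterpart is a barrier that comes to 20.5 kcal/mol above the separated molecules, in free energy (harmonic, 1 M) at ωB97M-V/def2-TZVP//B3LYP-D3(BJ)/def2-SVP in the gas phase.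

So far every barrier has been counted from the separated molecules. The other zero is the complex of the two partners. From there the step shows a barrier that comes to 11.8 kcal/mol above the complex of the two partners, in electronic energy at ωB97M-V/def2-TZVP//B3LYP-D3(BJ)/def2-SVP in the gas phase. The low-mode treatment from the same zero gives a barrier that comes to 12.9 kcal/mol above the complex of the two partners, in free energy (low modes after Grimme, 1 atm) at ωB97M-V/def2-TZVP//B3LYP-D3(BJ)/def2-SVP in the gas phase. Counted from the complex of the two partners the barrier in electronic energy at B3LYP-D3(BJ)/def2-SVP in the gas phase is 8.2 kcal/mol higher than counted from the separated molecules. The depth of the complex is no sharp number here: in a double-zeta basis close partners borrow each other's basis functions, and that lowers both the complex and the transition state by a few kcal/mol against the separated molecules.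

Now to where the step leads. The path ends with a -39.3 kcal/mol reaction energy between the minima at the two ends of the path, in electronic energy at ωB97M-V/def2-TZVP//B3LYP-D3(BJ)/def2-SVP in the gas phase. The geometry method gives a -33.3 kcal/mol reaction energy between the minima at the two ends of the path, in electronic energy at B3LYP-D3(BJ)/def2-SVP in the gas phase. The two sides show a -49.7 kcal/mol reaction energy between the separate, relaxed molecules of the two sides, in electronic energy at ωB97M-V/def2-TZVP//B3LYP-D3(BJ)/def2-SVP in the gas phase. The blind forecast of -31.0 kcal/mol for the reaction energy in electronic energy between the separate, relaxed molecules of the two sides at ωB97M-V/def2-TZVP//B3LYP-D3(BJ)/def2-SVP in the gas phase lies 18.7 kcal/mol over the calculated value.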